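Which bonds change in `O=[C:5]1[CH2:7][C@H:3](c2ncco2)[O:1]1>>O=[C:5]=[O:1].c1coc([CH:3]=[CH2:7])n1`, and what barrier does this step carry?

As drawn, from left to right, this step is a loss of carbon dioxide from a beta-lactone ([2+2] cycloreversion to an alkene).

The bonds to be broken are C7-C5 and C3-O1; C7-C3 rises to a double bond, and O1-C5 rises to a double bond. The reactant `O=[C:5]1[CH2:7][C@H:3](c2ncco2)[O:1]1` has a four-membered ring made of O1, C5, C7 and C3, and these four bonds are the four bonds of that ring. C5 is the carbonyl carbon: it carries the exocyclic oxygen by a double bond, and its ring neighbours are O1 and C7. O1 is the ring oxygen of the lactone, singly bonded to C5 and to C3. C7 is a methylene carbon between C5 and C3 and carries two hydrogens. C3 bears one hydrogen and the oxazole ring, and it is the one stereocentre of the molecule as drawn. The oxazole is a five-membered ring with one nitrogen and one oxygen; it is joined to C3 through the ring carbon that lies between those two heteroatoms, and its two remaining carbons carry one hydrogen each. None of the bonds of the oxazole stands among those that change.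

The products are carbon dioxide, `O=[C:5]=[O:1]`, in which C5 now bears O1 and the carbonyl oxygen, each by a double bond, and the alkene `[CH2:7]=[CH:3]c1ncco1`, in which a new double bond joins C3 and C7, with C3 bearing the oxazole ring and one hydrogen and C7 bearing two hydrogens.

Geometries from B3LYP-D3(BJ)/def2-SVP; on them electronic energies in the gas phase, barriers from the reactant at its lowest located minimum.

The barrier of this step: 32.4 kcal/mol at B3LYP-D3(BJ)/def2-SVP; 29.6 kcal/mol at B3LYP-D3(BJ)/def2-TZVP; the move, -2.8 kcal/mol.

Of its class 167 steps are computed alike: for them that move has a median of -3.1 kcal/mol, and eight of ten lie between -3.9 kcal/mol and -2.3 kcal/mol: this step lies inside that span.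

The barrier at B3LYP-D3(BJ)/def2-SVP with the class's median added came within 0.8 kcal/mol of the barrier at B3LYP-D3(BJ)/def2-TZVP in eight of ten or more of these steps: allow for as much on a next step of the class.

On this step itself 32.4 kcal/mol with the median added gives 29.3 kcal/mol, 0.3 kcal/mol from the 29.6 kcal/mol at B3LYP-D3(BJ)/def2-TZVP: within that allowance; taken as it is, the barrier at B3LYP-D3(BJ)/def2-SVP misses that at B3LYP-D3(BJ)/def2-TZVP by 2.8 kcal/mol; this step is one of the 167 steps counted. B3LYP-D3(BJ)/def2-TZVP puts this step's barrier too low: on the same geometries ωB97M-V/def2-TZVP gives 41.4 kcal/mol.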